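Draw the step out and see what hangs on the reacting atoms: `CC(C)(C)[C@H:1]([CH:6]=[CH2:9])[O:2][C:8](C(Cl)(Cl)Cl)=[NH:5]>>CC(C)(C)/[CH:1]=[CH:6]\[CH2:9][NH:5][C:8](C(Cl)(Cl)Cl)=[O:2]`. C1 is a secondary carbon. It carries a tert-butyl group and one hydrogen, and it is bonded to O2 and to C6. C6 is the inner carbon of a vinyl group, and its double bond runs out to C9, a bare methylene end. On the other side of O2 sits C8, which carries the trichloromethyl group and is double-bonded to N5. N5 carries one hydrogen. So C9, C6, C1, O2, C8 and N5 form a chain, and the two ends of that chain, C9 and N5, are the atoms that must meet.

Compare the two sides of the arrow and the changes can be listed. The new bond N5-C9 forms and O2-C1 breaks. C8-O2 rises to a double bond, and N5-C8 drops to a single bond. C1-C6 rises to a double bond, and C6-C9 drops to a single bond. The tert-butyl group stays on C1 and the trichloromethyl group stays on C8 on both sides of the arrow.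

The step drawn here, read from left to right, is a [3,3]-sigmatropic rearrangement of an allylic imidate to an amide (the Overman type). At its transition state the reacting atoms form a ring of six atoms, and the shape of that ring is a chair.

What should a reader expect from the drawing alone? The forecaster reasoned that the path would pass one saddle with no intermediate. The forecaster thought that the polar O2-C1 bond would stretch ahead of the forming N5-C9 bond. It pictured the ring with charge separated between an allyl-like part and an imidate-like part. The forecaster reasoned that the tert-butyl group would help C1 carry positive character. It also expected the same group to cost some energy in the chair, and it judged that this extra cost should raise the barrier. The forecaster argued that the step should release a lot of energy, and it reasoned that the breaking bond would still have to stretch a good way before the new bond gained strength. It concluded that the transition state should sit near the middle of the path.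

From here on the calculation speaks, and the walk runs from the reactant end of the path toward the product end. Unless something else is named, an energy here is an electronic energy at B3LYP-D3(BJ)/def2-SVP in the gas phase, and a barrier is counted from the minimum at the reactant end of the path. By bond order is meant the Wiberg bond order in the IAO basis, by charge the IAO charge. Two of the six bonds carry the story: N5-C9, the one to be made, and O2-C1, the one to be broken. The saddle point is the place to take their measure. 47% into the stretch of the path in which the bonds change, the electronic energy at B3LYP-D3(BJ)/def2-SVP in the gas phase stands at 36.8 kcal/mol above the minimum at the reactant end of the path; N5-C9 is 2.24 Å long (bond order 0.27), O2-C1 is 2.03 Å long (0.34).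

How high is that point? The calculation puts the climb at a barrier of 36.8 kcal/mol in electronic energy above the minimum at the reactant end of the path at B3LYP-D3(BJ)/def2-SVP in the gas phase. Beside it stands a barrier of 43.2 kcal/mol in electronic energy above the minimum at the reactant end of the path at ωB97M-V/def2-TZVP//B3LYP-D3(BJ)/def2-SVP in the gas phase. On the height of the climb, the blind forecast of 29.0 kcal/mol for the barrier in electronic energy above the minimum at the reactant end of the path at B3LYP-D3(BJ)/def2-SVP in the gas phase came out 7.8 kcal/mol too low.

Where does this saddle point lie along the stretch in which the bonds move? The transition state comes at 47% of the stretch of the path in which the bonds change. The blind forecast that the transition state would be central holds: judged by how far the bond changes have come, the transition state is central.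

And do the two bonds change together or one after the other? O2-C1 reaches half of its change at 38% of the stretch of the path in which the bonds change, and N5-C9 reaches half of its change at 63% of that stretch. At the transition state, O2-C1 is further along than N5-C9. On the sequence of the two changes, the blind forecast that O2-C1 would change before N5-C9 along the path holds: along the path N5-C9 lags behind O2-C1.

That leaves the form of the path as a whole. The forecast that the path would run in one stage holds: the path runs in one stage.

One more look at the two bonds is worth taking, this time near the close of the stretch. 99% into the stretch of the path in which the bonds change, the electronic energy at B3LYP-D3(BJ)/def2-SVP in the gas phase stands at 11.5 kcal/mol above the minimum at the reactant end of the path; N5-C9 is 1.56 Å long (bond order 0.89), O2-C1 is 2.44 Å long (0.03). At 99% of that stretch the path is not yet at its end: the energy there lies 24.1 kcal/mol above the minimum at the product end of the path. For the whole step the calculation gives a -12.6 kcal/mol reaction energy in electronic energy between the minima at the two ends of the path at B3LYP-D3(BJ)/def2-SVP in the gas phase.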